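The drawn structures set out the case: `[nH]1c2ccccc2c(=O)c[c:6]1[CH2:9]CCCOCC.O=C1c2ccccc2C(=O)[N:5]1[O:2]>>[c:6]1([nH]c2c(cccc2)c(=O)c1)[CH:9]CCCOCC.[OH:2][N:5]1C(=O)c2c(cccc2)C1=O`. On the left stands the substrate. Its six-membered ring carries a carbonyl group and a ring nitrogen bearing hydrogen, and it is fused to a benzene ring. C6 is the ring carbon next to that nitrogen. C9 is attached to C6 and carries H9, and from C9 a chain of three further methylene groups runs to an ethoxy group. The partner is the phthalimide oxyl. Its O2 sits on N5, and N5 lies in a five-membered ring between two carbonyl groups. On the right, C9 has lost H9 and is drawn as a radical centre, while O2 carries the former H9. The C9-H9 bond breaks and the H9-O2 bond forms.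

As drawn, the step is a hydrogen atom transfer to the phthalimide N-oxyl radical.

The forecaster was shown the structures, the bonds that change, the method and what was asked, and no number. The forecaster reasoned that the radical at C9 should delocalise into the ring through C6. It expected the C9-H9 bond to be about as weak as that of a typical secondary benzylic position. The forecaster thought that the two carbonyl groups should make the oxyl electrophilic and the new oxygen-hydrogen bond fairly strong. It concluded that the step should be close to thermoneutral. The forecaster argued that the ring with its nitrogen donor should suit the electrophilic oxyl through polar stabilisation of the transition state. It still expected an intrinsic barrier in electronic energy, because both heavy atoms would have to reorganise. The forecaster expected the free energy correction to add to this, since the transition state should be stiffer and lose soft modes. The forecaster expected a near-thermoneutral transfer to be nearly symmetric in bond order. It reasoned that an oxygen-hydrogen bond should be intrinsically shorter than a carbon-hydrogen bond, so the forming H9-O2 bond should be the shorter of the two at the transition state.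

Turning to the calculation, the scale is gas-phase free energy (1 atm, 298 K, Grimme's treatment of low modes), from the complex of both partners. The source of energies and structures is OrbMol v2 (a neural network potential). The potential aims to copy ωB97M-V/def2-TZVPD. Every electronic energy carries a correction from a small network trained on like steps at the potential's target DFT level.

The calculation arrives at a barrier that comes to 19.9 kcal/mol. The blind forecast of 14.0 kcal/mol for the barrier ended up 5.9 kcal/mol too low. Just one starting arrangement and conformer of the partners was followed.

Among the heavy atoms, the attachment of C9 to the ring shows a C9-C6 distance of 1.50 Å in the path's first minimum, a C9-C6 distance of 1.46 Å at the transition state and a C9-C6 distance of 1.41 Å at the path's end. The oxyl group of the partner shows N5-O2 measuring 1.25 Å in the path's first minimum, an N5-O2 distance of 1.32 Å at the saddle point and an N5-O2 distance of 1.36 Å at the product end.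

The transferring hydrogen remains. On its carbon side, the optimised structures show a C9-H9 length of 1.09 Å in the path's first minimum and a C9-H9 distance of 1.34 Å at the saddle point. The forecast of 1.31 Å for C9-H9 ended up 0.03 Å too short. On its oxygen side, the computed structures show H9-O2 measuring 0.97 Å at the path's product end and an H9-O2 distance of 1.21 Å in the transition structure. The forecast of 1.20 Å for H9-O2 turned out 0.01 Å too short. Thermal terms were taken from the uncorrected potential.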